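The phenyl member: `C[C@H:9]1[CH:2]=[C:7](c2ccccc2)[CH2:3][S:8]1(=O)=O>>C/[CH:9]=[CH:2]/[C:7](c1ccccc1)=[CH2:3].O=[S:8]=O`. The acetoxymethyl member: `CC(=O)OC[C:7]1=[CH:2][C@H:9](C)[S:8](=O)(=O)[CH2:3]1>>CC(=O)OC[C:7](/[CH:2]=[CH:9]/C)=[CH2:3].O=[S:8]=O`. Read from left to right, both reactions drawn here are of one class: each is a cheletropic loss of sulfur dioxide from a 3-sulfolene to a diene.

One group differs between the two structures: C7 carries a phenyl ring in the phenyl member, and a methylene bearing an acetate oxygen in the acetoxymethyl member. The rest of each reactant is shared. Each is a five-membered ring of S8, C9, C2, C7 and C3. S8 holds two oxygens, each drawn double-bonded. C9 holds a methyl group and one hydrogen and is a drawn stereocentre, C2 and C7 are joined by the ring's carbon-carbon double bond, and C3 is a methylene. The bond changes are the same for both members. Two bonds break, C9-S8 and C3-S8, and S8 leaves the ring with its two oxygens. No new bond forms between separate atoms. In the same step C2-C7 drops to a single bond, C9-C2 rises to a double bond and C7-C3 rises to a double bond. The changed group stands on C7, an atom with no bond to S8, next to C3, which loses its bond to S8. The products are sulfur dioxide and an open-chain diene running C3, C7, C2, C9, with the methyl group on C9 and the phenyl or acetoxymethyl group on C7.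

For either member a barrier is the height above the reactant at its lowest located minimum; two barriers that lie 1.0 kcal/mol or less apart count as too close to call; both levels are asked on one set of geometries, optimised at B3LYP-D3(BJ)/def2-SVP; the kind of energy and the medium stay the same throughout: electronic energy, in the gas phase. At B3LYP/def2-SVP one finds a barrier of 19.2 kcal/mol for the phenyl member and of 17.3 kcal/mol for the acetoxymethyl member, a gap of 1.9 kcal/mol with the acetoxymethyl member as the lower. The phenyl member's barrier stands at 19.7 kcal/mol and the acetoxymethyl member's at 16.2 kcal/mol at B3LYP-D3(BJ)/def2-SVP: the acetoxymethyl member has the lower one, by 3.5 kcal/mol. Between B3LYP/def2-SVP and B3LYP-D3(BJ)/def2-SVP the two barriers move by +0.5 kcal/mol (the phenyl member) and -1.1 kcal/mol (the acetoxymethyl member); taken as the acetoxymethyl member's barrier less the phenyl member's, the gap is -1.9 kcal/mol at B3LYP/def2-SVP and -3.5 kcal/mol at B3LYP-D3(BJ)/def2-SVP, a move of 1.6 kcal/mol. Over 397 counted pairs, made of 293 reactions of this class, a barrier's move has a median size of 0.7 kcal/mol, a gap's move one of 0.5 kcal/mol, and eight of ten gaps move by no more than 1.1 kcal/mol; counted over the 246 pairs whose gap is called at B3LYP/def2-SVP: the same order at B3LYP-D3(BJ)/def2-SVP in 192, the other order in none, too close to call in 54; this pair is one of those counted. Should a further pair of this class come up, the gap at B3LYP-D3(BJ)/def2-SVP is usually found within 1.1 kcal/mol of the gap at B3LYP/def2-SVP; a barrier by itself moves by 0.7 kcal/mol in the median, more than a gap (0.5 kcal/mol) but less than twice as far; how true either level is lies outside these numbers. Worked on this pair: a move of 1.6 kcal/mol, beyond the 1.1 kcal/mol that eight of ten keep; the acetoxymethyl member has the lower barrier at B3LYP/def2-SVP and at B3LYP-D3(BJ)/def2-SVP alike: the order holds.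

How often such an estimate holds was counted on some computed cases of the class; for further cases it may hold less often.

The barriers are better taken from ωB97M-V/def2-TZVP, which on the same geometries gives 32.5 kcal/mol for the phenyl member and 30.7 kcal/mol for the acetoxymethyl member.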